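`CC(C)(C)/[N:4]=[CH:7]/[CH:1]=[N+:3]=[N-:6]`

I start at N4. It carries the tert-butyl group and a double bond to C7. C7 holds one hydrogen and a single bond to C1. C1 holds one hydrogen too, and the diazo unit hangs on it, with N3 in the middle and N6 at the end. That puts N4 and N6 at the two ends of the chain N4, C7, C1, N3, N6. The step as drawn is `CC(C)(C)/[N:4]=[CH:7]/[CH:1]=[N+:3]=[N-:6]>>CC(C)(C)[n:4]1[cH:7][cH:1][n:3][n:6]1`. As drawn, from left to right, this step is a ring closure of an alpha-diazoimine to a 1,2,3-triazole.

I commit to the bonds. N4-N6 forms. C7-C1 rises to a double bond. N4-C7 drops to a single bond, and so does C1-N3. The product is a five-membered ring, and the tert-butyl group stays on its nitrogen.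

How hard should the closure be? From the structures one would expect N6 to approach N4 with the two pi systems simply reorganizing. The forecaster reasoned that little bonding would be lost on the way. The tert-butyl group on N4 should add a small cost. The forecaster concluded that the closure should be easy.

How far down should the step go? The forecaster judged the product ring to be very stable. It reasoned that the diazo unit would carry a cost of charge separation. The forecaster concluded that the step should release energy on balance.

I need a convention before I take any number. The level is ωB97M-V/def2-TZVP//B3LYP-D3(BJ)/def2-SVP in the gas phase and the energies are given in electronic energy, unless something else is named; a barrier is counted from the reactant at its lowest located minimum. For the climb, the calculation gives a barrier of 8.5 kcal/mol in electronic energy above the reactant at its lowest located minimum at ωB97M-V/def2-TZVP//B3LYP-D3(BJ)/def2-SVP in the gas phase. The blind forecast of 15.0 kcal/mol for the barrier in electronic energy above the reactant at its lowest located minimum at ωB97M-V/def2-TZVP//B3LYP-D3(BJ)/def2-SVP in the gas phase came out 6.5 kcal/mol too high.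

From where else can I count? The path itself offers a barrier of 8.5 kcal/mol in electronic energy above the minimum at the reactant end of the path at ωB97M-V/def2-TZVP//B3LYP-D3(BJ)/def2-SVP in the gas phase.

Now I keep the geometries and change the level. On the geometries optimised at B3LYP-D3(BJ)/def2-SVP, the saddle point's and those of the minima on both sides, the barrier in electronic energy above the reactant at its lowest located minimum in the gas phase comes to 6.5 kcal/mol at B3LYP-D3(BJ)/def2-SVP, 6.2 kcal/mol at B3LYP-D3(BJ)/6-31G(d), 8.5 kcal/mol at ωB97X-D/6-311+G(d,p), 9.2 kcal/mol at ωB97X-D/def2-TZVP and 8.5 kcal/mol at ωB97M-V/def2-TZVP. I take each level in turn against the geometry's own. In electronic energy in the gas phase, the change from B3LYP-D3(BJ)/def2-SVP to B3LYP-D3(BJ)/6-31G(d)//B3LYP-D3(BJ)/def2-SVP moves the barrier, counted from the reactant at its lowest located minimum, by 0.2 kcal/mol, which counts as about the same. Next, in electronic energy in the gas phase, the change from B3LYP-D3(BJ)/def2-SVP to ωB97X-D/6-311+G(d,p)//B3LYP-D3(BJ)/def2-SVP raises the barrier, counted from the reactant at its lowest located minimum, by 2.1 kcal/mol. Then, in electronic energy in the gas phase, the change from B3LYP-D3(BJ)/def2-SVP to ωB97X-D/def2-TZVP//B3LYP-D3(BJ)/def2-SVP raises the barrier, counted from the reactant at its lowest located minimum, by 2.7 kcal/mol.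

The continuum models come last. Going from the gas phase to a conductor-like polarizable continuum model of acetonitrile at B3LYP-D3(BJ)/def2-SVP, in electronic energy, moves the barrier, counted from the reactant at its lowest located minimum, by 0.4 kcal/mol, which counts as about the same. Next, going from the gas phase to the SMD (solvation model based on density) continuum model of acetonitrile at B3LYP-D3(BJ)/def2-SVP, in electronic energy, moves the barrier, counted from the reactant at its lowest located minimum, by 0.2 kcal/mol, which counts as about the same. Then, going from the gas phase to a conductor-like polarizable continuum model of toluene at B3LYP-D3(BJ)/def2-SVP, in electronic energy, moves the barrier, counted from the reactant at its lowest located minimum, by 0.3 kcal/mol, which counts as about the same. Lastly, going from the gas phase to the SMD (solvation model based on density) continuum model of toluene at B3LYP-D3(BJ)/def2-SVP, in electronic energy, moves the barrier, counted from the reactant at its lowest located minimum, by 0.5 kcal/mol, which counts as about the same.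

Where does the step lead? The step has a reaction energy of -28.1 kcal/mol in electronic energy between the minima at the two ends of the path at ωB97M-V/def2-TZVP//B3LYP-D3(BJ)/def2-SVP in the gas phase. It also shows a reaction energy of -24.1 kcal/mol in electronic energy between the minima at the two ends of the path at B3LYP-D3(BJ)/def2-SVP in the gas phase. The calculation adds a reaction energy of -28.1 kcal/mol in electronic energy between the separate, relaxed molecules of the two sides at ωB97M-V/def2-TZVP//B3LYP-D3(BJ)/def2-SVP in the gas phase. The blind forecast of -40.0 kcal/mol for the reaction energy in electronic energy between the separate, relaxed molecules of the two sides at ωB97M-V/def2-TZVP//B3LYP-D3(BJ)/def2-SVP in the gas phase came out 11.9 kcal/mol too low.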